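Which bonds have to be made and broken in `CSC(=S)O[C@H](C)[CH2:8][CH2:6][O:2][C:7](C)=[O:9]>>CSC(=S)O[C@H](C)[CH:8]=[CH2:6].C[C:7](=[O:2])[OH:9]`?

The step drawn here, read from left to right, is an ester pyrolysis (syn elimination of an acid from a carboxylic or carbonic ester).

H8-C8 breaks and C6-O2 breaks, and H8-O9 is the one new bond. Three further bonds change order as drawn: C8-C6 rises to a double bond, O2-C7 rises to a double bond, and C7-O9 drops to a single bond. At the saddle point the reacting atoms form a ring of six atoms: C8, H8, O9, C7, O2 and C6.

What carries these atoms in the reactant? The molecule is a butane chain with two ester groups. C6 is one end of the chain, a methylene that bears O2 of an acetate group. O2 links C6 to the carbonyl carbon C7, and C7 bears a methyl group and the carbonyl oxygen O9. C8 is the neighbouring methylene, with H8 and one further hydrogen.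

What stands beyond the reacting atoms? C8 is bonded to a stereocentre carbon, which bears one hydrogen, the methyl group at the other end of the chain and the oxygen of a methyl dithiocarbonate group. That group has a thiocarbonyl sulfur and a methylthio sulfur, and none of its bonds stands among those that change.

What comes out? Two molecules form: acetic acid, with the former H8 on O9, and a terminal alkene that keeps the dithiocarbonate group on its stereocentre, with one hydrogen on C8 and two on C6.

Counted from the reactant at its lowest located minimum: electronic energies, gas phase, geometries from B3LYP-D3(BJ)/def2-SVP throughout. Between B3LYP-D3(BJ)/def2-SVP and ωB97M-V/def2-TZVP this step's barrier moves by +3.1 kcal/mol: from 47.0 kcal/mol to 50.1 kcal/mol. The 151 steps of its class computed alike show +4.6 kcal/mol in the median for that change, eight of ten between +3.5 kcal/mol and +6.4 kcal/mol: this step lies under the lower end of that span. A next step of this class computed alike: its barrier at B3LYP-D3(BJ)/def2-SVP plus the class's median, give or take 1.8 kcal/mol, is what to expect at ωB97M-V/def2-TZVP: it held in eight of ten or more of these steps. On this step itself 47.0 kcal/mol with the median added gives 51.6 kcal/mol, 1.5 kcal/mol from the 50.1 kcal/mol at ωB97M-V/def2-TZVP: within that allowance; that allowance is the span's longer side: a step can lie beyond the nearer end of the span and within the allowance; without the median added the miss is 3.1 kcal/mol; this step is itself among the 151 steps counted.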